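`[Au+:1]<-1(<-[C:3](#[C:5]1C)c1cccc(c1[OH:2])[C@@H](c1ccc(cc1)C)N1c2ccccc2CC1)<-[P:4](C(C)(C)C)(c1ccccc1-c1ccccc1)C(C)(C)C`

The organic partner here is an aryl alkyne, a phenol whose ring carries the triple bond, held side-on on a gold cation through C3 and C5. Look at the step: `[Au+:1]<-1(<-[C:3](#[C:5]1C)c1cccc(c1[OH:2])[C@@H](c1ccc(cc1)C)N1c2ccccc2CC1)<-[P:4](C(C)(C)C)(c1ccccc1-c1ccccc1)C(C)(C)C>>[Au:1]([c:3]1[c:5]([oH+:2]c2c1cccc2[C@@H](c1ccc(C)cc1)N1c2c(cccc2)CC1)C)<-[P:4](C(C)(C)C)(c1ccccc1-c1ccccc1)C(C)(C)C`

What happens here is the attack of an ortho heteroatom on an aryl alkyne bound to gold. Read the partner first. C3 sits on the aromatic ring, C5 carries a methyl group, and the hydroxyl oxygen O2 sits on the ring carbon next to the one that holds C3. On the other side of O2, the neighbouring ring carbon holds a stereocentre bearing a para-tolyl group and the nitrogen of an indoline. What else sits on the metal? The ligands of Au1 at the start include a biphenylyl di-tert-butylphosphine. P4 is the atom of that ligand bonded to Au1, and it carries both tert-butyl groups and the biphenylyl group.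

Coordinates and energies were obtained with the neural network potential OrbMol v2. Before you go on, learn to read the picture. Arrows mark ligand atoms that lend electrons to the metal, and arrows from neighbouring carbons stand together for one side-on hold. The whole is a cation with one charge, taken without a counterion.

Which atoms move? As the drawing has it, C5-O2 forms while Au1-C5 breaks. In the drawing of the end, Au1 stays on C3, and O2, C5, C3 and the aromatic carbons between them form a benzofuran ring. C5 keeps its methyl group, and O2 keeps its hydrogen.

The drawing gives you no distances, so ask. How far has O2 reached towards C5? At the saddle point C5-O2 is 1.85 Å, after the step 1.54 Å. Has the metal let go of C5 by then? At the transition state Au1-C5 reads 2.94 Å; it is 2.27 Å before the step and 3.03 Å after the step. What happens to the carbon that gold keeps? Au1-C3 is 2.28 Å before the step, 2.08 Å in the transition state and 2.07 Å after the step. The angle Au1-C3-C5 moves from 74° before the step to 119° at the saddle and to 126° after the step. And the triple bond? C3-C5 moves from 1.22 Å before the step to 1.29 Å in the transition structure and to 1.32 Å after the step. Does the phosphine take part? Before the step Au1-P4 is 2.33 Å, at the saddle point 2.32 Å, after the step 2.33 Å. The angle P4-Au1-C3 is 178° both at the saddle point and after the step.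

OrbMol v2 aims to copy ωB97M-V/def2-TZVPD, and a small network trained at that level on similar steps corrected its electronic energies. What does the climb cost you? Gas-phase electronic energy is meant, measured from the first minimum, if nothing else is said. The path crosses a saddle point 18.2 kcal/mol above the start in electronic energy. The barrier is that of one initial conformer. You also meet a barrier that comes to 18.5 kcal/mol in free energy (298 K, one atmosphere, low modes after Grimme). Thermal terms stem from the uncorrected potential.

What lies past the saddle point? The second minimum sits 15.9 kcal/mol above the first in electronic energy. In free energy at 298 K the end lies at 17.3 kcal/mol against the start. You then face an activation barrier of 2.3 kcal/mol in electronic energy for the way back. One barrier of the step, forward or back, lies near the error of the method. The remaining steps of the cycle were left out.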